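`C[S@@:7]([CH2:4][CH3:2])=[N:6]S(=O)(=O)c1ncco1`

Start at the sulfur: S7 carries a methyl group and an ethyl group, and N6, double-bonded to it, carries a sulfonyl group that bears an oxazole ring. In the ethyl group, C4 is the methylene carbon on S7, and C2 is the methyl end that holds H2. The step as drawn is `C[S@@:7]([CH2:4][CH3:2])=[N:6]S(=O)(=O)c1ncco1>>[CH2:2]=[CH2:4].C[S:7][NH:6]S(=O)(=O)c1ncco1`. The step drawn here, read from left to right, is a syn elimination of a sulfilimine over five centres, the nitrogen taking the beta hydrogen, giving an alkene and a sulfenamide. What stands on the left? One molecule, the sulfilimine, and you can see from the drawing that its sulfur is a stereocentre. What stands on the right? Two molecules: ethene, made of C2 and C4, and the sulfenamide, which holds S7, N6, the methyl group and the sulfonyl group with its oxazole ring. Which bonds are gone on the product side? Two of them: C2-H2 breaks and C4-S7 breaks. Which bond is new? H2-N6 forms, and N6 bears a hydrogen in the sulfenamide. C2-C4 rises to a double bond, the one in ethene. And the link between sulfur and nitrogen? You find it drawn single in the sulfenamide. Does either side carry a formal charge as drawn? No atom on either side has one.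

Geometries, harmonic frequencies and energies are all computed at B3LYP-D3(BJ)/def2-SVP in the gas phase; the class is one in which one molecule becomes two; the two reaction energies told here are taken between the separate, relaxed molecules of the two sides, as the product side's energy less the reactant side's. The electronic reaction energy of this step, 5.6 kcal/mol, becomes 2.5 kcal/mol with zero-point energy: the correction amounts to -3.1 kcal/mol. The correction is a change in zero-point energy, the energy that every vibration keeps even at absolute zero: where one molecule splits, some of its vibrations turn into translation and rotation of the two parts, which takes from the product side's zero-point energy. Class aside, over 8,144 computed steps in which one molecule becomes two, none larger than 24 non-hydrogen atoms, the corrections centre on a median of -3.8 kcal/mol, with four in five between -5.0 kcal/mol and -2.4 kcal/mol; where no class is known, take 3.8 kcal/mol off the electronic reaction energy and keep a margin of 1.4 kcal/mol. In this class by itself 39 steps are counted: a median correction of -2.9 kcal/mol, with four in five from -3.1 kcal/mol to -2.3 kcal/mol; this step's own correction lies at the lower end of that range. On a further step of the class the estimate of the reaction energy with zero-point energy is its electronic reaction energy less 2.9 kcal/mol, give or take 0.6 kcal/mol, that range's farthest reach from its median; both margins are on the correction between the two kinds of energy, neither on the level's own error. Worked on this step, the rule by the count of molecules gives 1.8 kcal/mol; computed: 2.5 kcal/mol; 0.7 kcal/mol apart, inside the count's margin of 1.4 kcal/mol. With the class known, 5.6 kcal/mol less 2.9 kcal/mol comes to 2.7 kcal/mol, which leaves 0.2 kcal/mol to the computed 2.5 kcal/mol, inside the class's margin of 0.6 kcal/mol; of the two the class's rule lands nearer.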